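`c1cc(/[CH:1]=[CH:2]/[CH2:3][SiH3:6])ccn1`

Note to self: Si6-C1 has to be made and Si6-C3 has to be broken, in `c1cc(/[CH:1]=[CH:2]/[CH2:3][SiH3:6])ccn1>>c1cc([C@@H:1]([SiH3:6])[CH:2]=[CH2:3])ccn1`. As drawn, from left to right, this step is a 1,3-silyl shift of an allylsilane.

Start with the reactant. It is a pyridine ring, six-membered with one nitrogen, and the three-carbon chain C1, C2, C3 hangs from the ring carbon opposite that nitrogen. C1 is the chain atom bonded to the ring. It bears one hydrogen and is double-bonded to C2, which also bears one hydrogen. The double bond is drawn trans: the ring on C1 and C3 on C2 stand on opposite sides of it. C3 is a methylene carbon with two hydrogens, and its fourth bond goes to Si6. Si6 carries three hydrogens and nothing else besides C3, so this is the bare parent silyl group, with no substituent on silicon. The chain has no other substituent, and the pyridine ring has none beyond the chain.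

Four bonds change, all among C1, C2, C3 and Si6. Si6-C3 breaks and Si6-C1 forms. C3-C2 rises to a double bond, and C2-C1 drops to a single bond. Every hydrogen stays on its atom, and the pyridine ring and its link to C1 stay untouched. New in the product is a methylene end at C3, and C1 now bears the ring, a hydrogen, Si6 and C2: four different groups, a stereocentre, drawn as one enantiomer.

Both barriers are electronic energies in the gas phase, counted from the reactant at its lowest located minimum, on geometries from B3LYP-D3(BJ)/def2-SVP. Between B3LYP-D3(BJ)/def2-SVP and ωB97M-V/def2-TZVP this step's barrier moves by -0.8 kcal/mol: from 47.2 kcal/mol to 46.4 kcal/mol. The 138 steps of its class computed alike show -1.5 kcal/mol in the median for that change, eight of ten between -2.7 kcal/mol and 0.0 kcal/mol: this step lies inside that span. In eight of ten or more of these steps the class's median, added to the barrier at B3LYP-D3(BJ)/def2-SVP, gave the barrier at ωB97M-V/def2-TZVP to within 1.5 kcal/mol: on a next step of the class computed alike allow for that much. This step's own sum, 45.7 kcal/mol, misses its barrier at ωB97M-V/def2-TZVP by 0.7 kcal/mol: within the allowance; without the median added the miss is 0.8 kcal/mol; this step is itself among the 138 steps counted.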